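At the saddle point of this step, which ring of atoms holds the bonds that change? Drawn with its labels, the step is `CC(C)(N)[N:9]=[C:4]=O.[CH4:5]>>CC(C)(N)[NH:9][C:4](=O)[CH3:5]`. The steps classed with this one are steps that start from two molecules, taken from a public data set and computed anew; they share one pattern of bonds with it: a carbon-carbon bond forms, a hydrogen-nitrogen bond forms, a carbon-hydrogen bond breaks and a carbon-nitrogen double bond becomes a single bond. For the class it counts which bonds change and which of them share an atom, nothing else in the molecules; no member has more than 10 non-hydrogen atoms.

The reacting atoms C4, N9, H5 and C5 form a ring of four atoms at the saddle point. C4 and N9 come from one molecule, C5 and H5 from the other.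

What are these two molecules? The first is an isocyanate: N9 is double-bonded to C4, and C4 is double-bonded to an oxygen atom. N9 also bears a carbon that carries two methyl groups and an amino group. The second molecule is methane, and its carbon C5 bears four hydrogens, H5 among them.

Which bonds change between the named atoms? C5-H5 breaks, and the new bond N9-H5 forms. The new bond C5-C4 joins the methane carbon to the isocyanate carbon. N9-C4 drops to a single bond.

What is new in the product? It is an amide: C4 now bears a methyl group, with C5 as its carbon, and N9 now bears the former H5.

In this class two molecules meet at the saddle point; level, geometries and harmonic frequencies: B3LYP-D3(BJ)/def2-SVP, gas phase; both barriers count from the separated molecules. To the electronic barrier is added the change in zero-point energy, the energy that a molecule's vibrations keep even at absolute zero. This step has an electronic barrier of 67.9 kcal/mol; with zero-point energy it stands at 66.1 kcal/mol: a correction of -1.8 kcal/mol. Counted over 75 of the class's steps, the correction has a median of -1.8 kcal/mol; the middle four fifths reach from -2.5 kcal/mol to -0.5 kcal/mol; the step told here lies inside that range. To estimate a further step of this class, take 1.8 kcal/mol off its electronic barrier and expect to be within 1.3 kcal/mol, as for at least four in five counted steps. Applied here the rule yields 66.1 kcal/mol, the calculation 66.1 kcal/mol; that leaves 0.0 kcal/mol, which is inside the margin.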